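What did the forecaster have in hand? Two drawn molecules, the list of bonds that change, and nothing that a calculation had produced: no length, no energy, no bond order. The drawings are `N#[C:5][CH2:3][OH:4]` and `C=C[C:2]#[N:9]`, and partner A is `N#[C:5][CH2:3][OH:4]`, which bears C3, O4, C5 and H4, and partner B is `C=C[C:2]#[N:9]`, which bears C2 and N9. From the drawings alone the bookkeeping is plain. C2-C5 forms and N9-H4 forms, while C3-C5 breaks and O4-H4 breaks. The products are `[CH2:3]=[O:4]` and `[H]/[N:9]=[C:2](\[C:5]#N)C=C`. The reacting atoms H4, O4, C3, C5, C2 and N9 can be joined in a closed loop, and the transition state has them in a ring of six atoms.

How did the reasoning go from there? The forecaster pictured a cyclic group transfer in which a cyano carbon and a hydroxyl hydrogen are handed over in one act. It reasoned that the linear nitrile carbon would have to bend to accept a new bond. It thought that a migrating carbon fragment should overlap worse than a migrating hydrogen. The forecaster judged that trading a hydroxyl group and a carbon-carbon single bond for a carbonyl group and an imine should cost energy overall. From an energy-costing cyclic transfer it expected a late transition state, with forming bonds that would already be fairly short, with the hydrogen expected past the midpoint of its transfer, and with a barrier expected above ordinary pericyclic values.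

What has to be known first? The geometry of the saddle point. For the new carbon-carbon bond the optimised structure has C2-C5 measuring 1.73 Å at the transition state; the forecast of 1.95 Å for C2-C5 was 0.22 Å too long. And where is the hydrogen? The same structure shows N9-H4 measuring 1.20 Å. The forecast of 1.25 Å for N9-H4 was 0.05 Å too long, which counts as a hit. The two bonds that are given up stand at C3-C5 measuring 1.76 Å and O4-H4 measuring 1.23 Å.

Lengths alone do not say how far each bond has come, and for that a convention is needed: bond orders are Wiberg bond orders in the IAO basis and charges are IAO charges, at B3LYP-D3(BJ)/def2-SVP. On that scale, C2-C5 has made 62% of its change in bond order at the transition state, and N9-H4 has made 54% of its change in bond order. On the side of partner A, C3-C5 has made 38% of its change in bond order, and O4-H4 has made 55% of its change in bond order. Over the whole set, the four forming and breaking bonds have made 52% of their change in bond order on average. Where on the path does the saddle point then lie? The blind forecast that the transition state would be late does not hold: this is a central transition state.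

What does it cost each molecule to reach this shape? A convention comes first here as well: unless something else is named, an energy here is an electronic energy at ωB97M-V/def2-TZVP on geometries from B3LYP-D3(BJ)/def2-SVP in the gas phase, and a barrier is counted from the complex of the two partners. In the calculation, the electronic distortion energy of partner B at B3LYP-D3(BJ)/def2-SVP in the gas phase, 21.8 kcal/mol, is smaller than that of partner A, 59.0 kcal/mol. Against this stands an electronic interaction energy of -41.3 kcal/mol between the two distorted partners at the transition state at B3LYP-D3(BJ)/def2-SVP in the gas phase. How do the two ends of the path compare? The calculation finds a 14.3 kcal/mol reaction energy in electronic energy between the minima at the two ends of the path at ωB97M-V/def2-TZVP//B3LYP-D3(BJ)/def2-SVP in the gas phase. How high is the climb itself? It comes out as a barrier of 65.8 kcal/mol in electronic energy above the complex of the two partners at ωB97M-V/def2-TZVP//B3LYP-D3(BJ)/def2-SVP in the gas phase. On the height, the blind forecast of 48.0 kcal/mol for the barrier in electronic energy above the complex of the two partners at ωB97M-V/def2-TZVP//B3LYP-D3(BJ)/def2-SVP in the gas phase was 17.8 kcal/mol too low.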